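The bonds to be made and broken are named by the labels of `CC(N)[C:1](=[O:5])[CH:7](C)[OH:9]>>CC(N)[CH:1]([OH:5])[C:7](C)=[O:9]`: C1-H7 and O5-H9 form, C7-H7 and O9-H9 break. The steps classed with this one are steps that start from one molecule, taken from two public data sets and computed anew; they share one pattern of bonds with it: a carbon-hydrogen bond forms, a hydrogen-oxygen bond forms, a carbon-hydrogen bond breaks, a hydrogen-oxygen bond breaks, a carbon-oxygen single bond becomes a double bond and a carbon-oxygen double bond becomes a single bond. The sorting looks at the changing bonds and at which of them share an atom, at nothing beyond in the molecule; the members hold up to 10 non-hydrogen atoms.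

The reactant is a neutral open chain of five carbons with a ketone at its centre. C1 is the carbonyl carbon, double-bonded to O5. On one side it is joined to C7, and on the other to a carbon bearing an amino group, a methyl group and a hydrogen. C7 is a secondary alcohol carbon: it bears a methyl group, the hydroxyl oxygen O9 and the hydrogen H7, and O9 bears H9. At the saddle point the reacting atoms form a ring of six atoms. In the product, an isomer of the reactant, C7-O9 rises to a double bond and C1-O5 drops to a single bond. C7 is now a ketone carbon, one position in from the end of the chain, and C1 at the centre of the chain is an alcohol carbon bearing H7 and the hydroxyl oxygen O5, which carries the former H9.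

On geometries from B3LYP-D3(BJ)/def2-SVP throughout: electronic energies in the gas phase, with barriers from the minimum at the reactant end of the path. Between B3LYP/def2-SVP and B3LYP-D3(BJ)/def2-SVP this step's barrier moves by +0.2 kcal/mol: from 38.6 kcal/mol to 38.8 kcal/mol. In its class, 80 steps computed alike, the same change comes to -0.5 kcal/mol in the median and to between -1.2 kcal/mol and +0.1 kcal/mol in eight of ten: this step lies over the upper end of that span. In the median the class hardly moves, by -0.5 kcal/mol: what matters is the allowance; for a next step of this class computed alike, add the class's median to its barrier at B3LYP/def2-SVP and allow 0.7 kcal/mol either way for the barrier at B3LYP-D3(BJ)/def2-SVP: the sum lay that near in eight of ten or more of the steps counted. This step itself: 38.6 kcal/mol at B3LYP/def2-SVP against 38.8 kcal/mol at B3LYP-D3(BJ)/def2-SVP, 0.2 kcal/mol apart; with the median added 38.1 kcal/mol, 0.7 kcal/mol apart: within the allowance; for this one step adding the median widens the miss; the allowance is the greater distance from the median to an end of the span, so a step past the end nearer the median may still lie within it. This step is itself among the 80 steps counted.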